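The forecaster could see the structures, the bonds that change, the level and the medium. It could see no number of the calculation: no energy, no length, no bond order.

The reaction as drawn is `[H]/N=[CH:3]/C.C=[C:4](N)[O:1]C>>C[OH:1].[H]/N=[C:3](/C)[C:4](=C)N`. Partner A is `[H]/N=[CH:3]/C`, which bears C3 and H3, and partner B is `C=[C:4](N)[O:1]C`, which bears O1 and C4. The bonds C4-C3 and O1-H3 form, and the bonds C3-H3 and C4-O1 break. H3 leaves C3 for O1, methanol departs, and C3 and C4 end up joined. At the transition state the reacting atoms form a ring of four atoms.

How high should the barrier be? The forecaster reasoned that an exchange through a four-membered ring would be orbitally unfavorable. It argued that the hydrogen on the imine carbon C3 would be neither acidic nor hydridic, and that its bond would be strong. Some relief was expected from polarity. The forecaster mistakenly thought that the amino and alkoxy groups would make C4 an electron-rich carbon suited to attack the electrophilic C3, though these donors in fact make the alkene's terminal carbon the nucleophilic one. On that mistaken premise, it expected the imine nitrogen to accept electron density as C4 came closer. The forecaster judged that this push and pull would reduce the barrier somewhat, but that the cost of the ring and of stretching C3-H3 would remain.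

What should the saddle point look like? The forecaster expected C3-H3 to be stretched beyond its normal length and to be still unbroken there. It thought that a new carbon-carbon bond would form late in such an exchange, so C4-C3 should still be long at that point. The forecaster expected bond-making and bond-breaking both to be partly advanced. It concluded that the transition state would be central.

The calculation comes next, and the energy comes first. Unless something else is named, an energy here is an electronic energy at ωB97M-V/def2-TZVP on geometries from B3LYP-D3(BJ)/def2-SVP in the gas phase, and a barrier is counted from the complex of the two partners. What does it cost to bring each partner into the shape of the saddle point? In the calculation, the electronic distortion energy of partner B at B3LYP-D3(BJ)/def2-SVP in the gas phase, 58.1 kcal/mol, is larger than that of partner A, 31.0 kcal/mol. The 31.0 kcal/mol of electronic energy to distort partner A, the 58.1 kcal/mol of electronic energy to distort partner B and the electronic interaction energy of -7.4 kcal/mol between them add up to the barrier of 81.7 kcal/mol in electronic energy above the separated molecules at B3LYP-D3(BJ)/def2-SVP in the gas phase. Next comes a barrier of 94.7 kcal/mol in electronic energy above the complex of the two partners at ωB97M-V/def2-TZVP//B3LYP-D3(BJ)/def2-SVP in the gas phase. The blind forecast of 48.0 kcal/mol for the barrier in electronic energy above the complex of the two partners at ωB97M-V/def2-TZVP//B3LYP-D3(BJ)/def2-SVP in the gas phase lies 46.7 kcal/mol under the calculated value.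

Which pair of frontier orbitals stands closer? The computed orbitals settle this one directly: the gap from the HOMO of partner A to the LUMO of partner B at B3LYP-D3(BJ)/def2-SVP, 8.2 eV, is larger than the gap from the HOMO of partner B to the LUMO of partner A at B3LYP-D3(BJ)/def2-SVP, 5.7 eV.

What are the lengths at the saddle point? For the new carbon-carbon bond, the product end of the path offers a C4-C3 distance of 1.50 Å at the product end of the path, and the optimised structure has a C4-C3 distance of 2.25 Å at the transition state. The forecast of 2.00 Å for C4-C3 is 0.25 Å shorter than the calculated value. The migrating hydrogen starts from a C3-H3 distance of 1.11 Å at the reactant end of the path and arrives at a C3-H3 distance of 1.51 Å at the transition state. The forecast of 1.40 Å for C3-H3 is 0.11 Å shorter than the calculated value. The hydrogen's new partner stands at an O1-H3 distance of 1.12 Å, and the departing oxygen at a C4-O1 distance of 1.94 Å.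

What kind of transition state is this, then? Bond orders are Wiberg bond orders in the IAO basis and charges are IAO charges, at B3LYP-D3(BJ)/def2-SVP. The bond order of O1-H3 at the transition state, 0.49, is larger than that of C4-C3, 0.26. The bond order of C3-H3 at the transition state, 0.33, is smaller than that of C4-O1, 0.39. C4-C3 stands at 26% of its change in bond order at the transition state, and C4-O1 stands at 62% of its change in bond order. O1-H3 stands at 65% of its change in bond order, and C3-H3 stands at 65% of its change in bond order. On average the four forming and breaking bonds stand at 55% of their change in bond order. The blind forecast that the transition state would be central holds: the saddle point is central.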